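Two bonds have to break in `C[n:7]1[n:8][n:3][c:2](-c2ccccc2[N+](=O)[O-])[n:5]1>>C[N-:7][N+:5]#[C:2]c1ccccc1[N+](=O)[O-].[N:8]#[N:3]`: C2-N3 and N7-N8. Both lie in the five-membered ring of `C[n:7]1[n:8][n:3][c:2](-c2ccccc2[N+](=O)[O-])[n:5]1`, whose atoms run N7, N8, N3, C2, N5 and back to N7. N7 carries the methyl group, and C2 carries the benzene ring with its nitro group in the ortho position. Cutting these two bonds takes N8 and N3 out of the ring as one unit, and that unit leaves as `N#N`. What stays behind is the open chain `C[N-:7][N+:5]#[C:2]c1ccccc1[N+](=O)[O-]`: the methyl group on N7, then N5, then C2 with its benzene ring. N7 bears a formal negative charge there and N5 a formal positive one, and the link between N5 and C2 is drawn as a triple bond.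

The step drawn here, read from left to right, is a loss of dinitrogen from a 2,5-disubstituted tetrazole to a nitrile imine.

The saddle point of this step and the minima on both sides were optimised at B3LYP-D3(BJ)/def2-SVP, and every further level here is a single point on those same structures. Two questions are open at each level. How high does the saddle point stand above the tetrazole? And what energy separates the tetrazole from the two products? The level is B3LYP-D3(BJ)/def2-SVP in the gas phase and the energies are given in electronic energy, unless something else is named; a barrier is counted from the reactant at its lowest located minimum.

The first answers come from the level of the optimisation. The step has a barrier in electronic energy above the reactant at its lowest located minimum at B3LYP-D3(BJ)/def2-SVP in the gas phase that comes to 42.7 kcal/mol. It comes with a reaction energy of 20.6 kcal/mol in electronic energy between the separate, relaxed molecules of the two sides at B3LYP-D3(BJ)/def2-SVP in the gas phase.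

Now the basis set: what becomes of these two numbers with B3LYP-D3(BJ)/6-31G(d)? The saddle point here gives a barrier in electronic energy above the reactant at its lowest located minimum at B3LYP-D3(BJ)/6-31G(d)//B3LYP-D3(BJ)/def2-SVP in the gas phase that comes to 41.8 kcal/mol. The two ends of the step give a reaction energy of 21.3 kcal/mol in electronic energy between the separate, relaxed molecules of the two sides at B3LYP-D3(BJ)/6-31G(d)//B3LYP-D3(BJ)/def2-SVP in the gas phase. Going from B3LYP-D3(BJ)/def2-SVP to B3LYP-D3(BJ)/6-31G(d)//B3LYP-D3(BJ)/def2-SVP, in electronic energy in the gas phase, moves the barrier, counted from the reactant at its lowest located minimum, by 0.9 kcal/mol, which counts as about the same.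

The next level differs in both functional and basis set. What does it make of the same saddle point? The calculation arrives at a barrier in electronic energy above the reactant at its lowest located minimum at PBE0-D3(BJ)/def2-TZVP//B3LYP-D3(BJ)/def2-SVP in the gas phase that comes to 49.4 kcal/mol. The two ends of the step stand apart by a reaction energy of 26.1 kcal/mol in electronic energy between the separate, relaxed molecules of the two sides at PBE0-D3(BJ)/def2-TZVP//B3LYP-D3(BJ)/def2-SVP in the gas phase. Going from B3LYP-D3(BJ)/def2-SVP to PBE0-D3(BJ)/def2-TZVP//B3LYP-D3(BJ)/def2-SVP, in electronic energy in the gas phase, raises the barrier, counted from the reactant at its lowest located minimum, by 6.7 kcal/mol.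

The last level keeps the basis set of the optimisation and carries a different functional. What are the two numbers here? The saddle point comes out with a barrier in electronic energy above the reactant at its lowest located minimum at ωB97X-D/def2-SVP//B3LYP-D3(BJ)/def2-SVP in the gas phase that comes to 54.8 kcal/mol. The ends of the step show a reaction energy of 30.2 kcal/mol in electronic energy between the separate, relaxed molecules of the two sides at ωB97X-D/def2-SVP//B3LYP-D3(BJ)/def2-SVP in the gas phase. Going from B3LYP-D3(BJ)/def2-SVP to ωB97X-D/def2-SVP//B3LYP-D3(BJ)/def2-SVP, in electronic energy in the gas phase, raises the barrier, counted from the reactant at its lowest located minimum, by 12.1 kcal/mol.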